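How far does the barrier of this step move between the two kinds of calculation, and what do I allow for on a next step of its class?

That is a good question, and the drawing comes first: `O=[C:9]=[C:4](C1CCCC1)/[CH:5]=[CH:8]\[CH:6]=[CH2:7]>>O=[C:9]1[CH2:7][CH:6]=[CH:8][CH:5]=[C:4]1C1CCCC1`. The step drawn here, read from left to right, is a six-electron ring closure of a dienylketene to a cyclohexa-2,4-dienone.

Now read the groups at the reacting atoms, one by one. C9 is the ketene carbon: it bears the oxygen through a double bond, has a second double bond to C4, and carries no other group. C4 bears the cyclopentyl group, a saturated ring of five carbons attached through a single bond, and it is joined by a single bond to C5. C5 and C8 each carry one hydrogen and share a double bond, drawn with C4 and C6 on the same side of it. C8 is joined by a single bond to C6, which carries one hydrogen and has a double bond to C7. C7 is the terminal methylene carbon of the chain, with two hydrogens and no substituent. The chain runs from C9 through C4, C5, C8 and C6 to C7, and its two terminal carbons are the pair that must bond.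

Six bonds change in this step. C9-C7 forms. C9-C4 drops to a single bond, as do C5-C8 and C6-C7. C4-C5 rises to a double bond, and so does C8-C6. No bond breaks, and every hydrogen stays on its carbon.

What is new in the product is a six-membered carbon ring, closed by C9-C7. C9 is now a ring carbonyl carbon, C7 a ring methylene, and C4 holds the cyclopentyl group on its new double bond.

The geometries come from B3LYP-D3(BJ)/def2-SVP; the barriers, electronic energies in the gas phase, count from the reactant at its lowest located minimum. The barrier of this step: 10.6 kcal/mol at B3LYP-D3(BJ)/def2-SVP; 13.4 kcal/mol at ωB97M-V/def2-TZVP; the move, +2.8 kcal/mol. The class's own record, 66 steps computed alike: a median move of +2.7 kcal/mol, eight of ten from +2.2 kcal/mol to +3.2 kcal/mol: this step lies inside that span. A next step of this class computed alike: its barrier at B3LYP-D3(BJ)/def2-SVP plus the class's median, give or take 0.5 kcal/mol, is what to expect at ωB97M-V/def2-TZVP: it held in eight of ten or more of these steps. For this step too the sum came within the allowance: 13.3 kcal/mol, 0.1 kcal/mol from its barrier at ωB97M-V/def2-TZVP; without the median added the miss is 2.8 kcal/mol; this step is itself among the 66 steps counted.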